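How far apart do the two calculations put the barrier of this hydrogen shift, and what should I allow for on the next step of its class?

Let us start patiently with the drawing: `N#Cc1cccc([N+:5](=[CH2:6])[CH-:8]/[CH:3]=[CH:9]\[CH3:4])c1>>N#Cc1cccc([N:5]([CH3:6])/[CH:8]=[CH:3]\[CH:9]=[CH2:4])c1`. On N5 sit three groups: the methylene carbon C6, held by a double bond; C8; and a phenyl ring with a cyano group meta to N5. The step drawn here, read from left to right, is a [1,6] shift of hydrogen from a methyl group, cis to the dipole on the far carbon of the vinyl group, to the methylene end of a vinyl azomethine ylide, giving an N-methyl-1-aminodiene. N5 bears a formal positive charge and C8 a formal negative charge. C8 also carries one hydrogen and is bonded to C3. C3 is doubly bonded to C9, and C9 bears the methyl carbon C4, which holds H4. The H4-C4 bond breaks and the H4-C6 bond forms. C4-C9 rises to a double bond, and so does C3-C8. C3-C9 drops to a single bond, and N5-C6 drops to a single bond. The product carries no formal charges: C6 is now a methyl group on N5, and C4 is the methylene end of the new diene.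

The geometries come from B3LYP-D3(BJ)/def2-SVP; the barriers, electronic energies in the gas phase, count from the reactant at its lowest located minimum. From B3LYP/def2-SVP to B3LYP-D3(BJ)/def2-SVP this step's barrier goes from 7.3 kcal/mol to 5.1 kcal/mol: by -2.2 kcal/mol. The median move among 127 steps of its class computed alike is -1.5 kcal/mol; eight of ten of those steps lie between -2.2 kcal/mol and -0.2 kcal/mol: this step lies at the lower edge of that span. What carries over to a next step computed alike is the barrier at B3LYP/def2-SVP plus the class's median, with an allowance of 1.3 kcal/mol, as an estimate of the barrier at B3LYP-D3(BJ)/def2-SVP: eight of ten or more of the counted steps lay inside. With nothing added this step's barriers at B3LYP/def2-SVP and at B3LYP-D3(BJ)/def2-SVP lie 2.2 kcal/mol apart; with the median added the sum reads 5.8 kcal/mol and misses by 0.7 kcal/mol: within the allowance. This step is itself among the 127 steps counted.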